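In `FC(F)(F)O[C:6](=[CH2:7])[N-:8][N+:4]#[C:2]c1ccccc1>>FC(F)(F)O[C:6]1=[N:8][N:4]=[C:2](c2ccccc2)[CH2:7]1`, C2-C7 has to be made, but which bonds have to be broken, and how much does the barrier depend on the kind of calculation?

The step drawn here, read from left to right, is a 1,5-electrocyclisation of an N-vinyl nitrile imine.

Let us read the answer off the drawn structures. C2-C7 is the one new bond, and it joins the two ends of an open chain. Nothing has to be broken outright, because every atom keeps the neighbours it has in the reactant. What changes is the order of three bonds. C6-C7 drops to a single bond. N8-C6 rises to a double bond. C2-N4 goes from a triple bond to a double bond.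

Now look at what sits along the chain of `[CH2:7]=[C:6]([N-:8][N+:4]#[C:2]c1ccccc1)OC(F)(F)F`, which runs C7, C6, N8, N4, C2. C7 is a methylene end, carrying two hydrogens and doubly bonded to C6. C6 carries the trifluoromethoxy group through its oxygen and is singly bonded to N8. N8 bears the formal negative charge and N4 the formal positive charge, and a single bond joins these two nitrogens. C2 is the carbon at the far end of the chain, triply bonded to N4, and it carries the phenyl group.

What is new in `FC(F)(F)O[C:6]1=[N:8][N:4]=[C:2](c2ccccc2)[CH2:7]1` is a five-membered ring, closed by C2-C7, and the formal charges on N8 and N4 are gone. C7 now stands between C2 and C6 and keeps both its hydrogens, C2 keeps the phenyl group, and C6 keeps the trifluoromethoxy group.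

Geometries from B3LYP-D3(BJ)/def2-SVP; on them electronic energies in the gas phase, barriers from the reactant at its lowest located minimum.

-4.1 kcal/mol: by so much this step's barrier moves from B3LYP-D3(BJ)/def2-SVP, 18.3 kcal/mol, to ωB97M-V/def2-TZVP, 14.2 kcal/mol.

The 100 steps of its class computed alike show -3.4 kcal/mol in the median for that change, eight of ten between -4.6 kcal/mol and -2.9 kcal/mol: this step lies inside that span.

A next step of this class computed alike: its barrier at B3LYP-D3(BJ)/def2-SVP plus the class's median, give or take 1.2 kcal/mol, is what to expect at ωB97M-V/def2-TZVP: it held in eight of ten or more of these steps.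

For this step too the sum came within the allowance: 14.9 kcal/mol, 0.7 kcal/mol from its barrier at ωB97M-V/def2-TZVP; without the median added the miss is 4.1 kcal/mol; this step is one of the 100 steps counted.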